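Start with what the forecaster could see, and what not. It saw the two drawn structures, `CC(C)O[C@@H:9](C)/[CH:2]=[CH:4]\[CH:6]=[CH2:3]` and `CC(C)O/[C:9](C)=[CH:2]\[CH:4]=[CH:6]/[CH3:3]`, the list of bonds that change, and the method. It saw no energy, no length and no bond order. You are in the same position for the next minute, so look at the drawing with me.

What does the drawing say? H9 sits on C9, a carbon that also carries a methyl group and the oxygen of an isopropoxy group. The chain runs from C9 through C2, C4 and C6 to the methylene end C3. In the step H9-C9 breaks and H9-C3 forms. C9-C2 rises to a double bond and C2-C4 drops to a single bond. C4-C6 rises to a double bond and C6-C3 drops to a single bond. In the product the oxygen stands on a carbon of a double bond, and C3 has become a methyl group.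

Now the reasoning from the structures alone. The forecaster reasoned that the oxygen lone pairs should weaken the bond from C9 to H9. It reasoned that they should also stabilise positive character growing on C9 at the saddle point. The forecaster thought the product, with oxygen on the conjugated and more substituted diene, would be markedly more stable than the reactant. The barrier was therefore expected to lie under that of the bare pentadiene shift. The forecaster concluded that the transition state should be early, since the product was thought to be the more stable side. The breaking bond would then be stretched yet still shorter than the forming one, and the forecaster assumed a clear gap between the two lengths.

Where is the hydrogen at the saddle point? In the optimised structure you find an H9-C3 distance of 1.46 Å at the transition state. On this forming bond, the forecast of 1.52 Å for H9-C3 is 0.06 Å longer than the calculated value and counts as a hit. The other contact of the hydrogen shows an H9-C9 distance of 1.42 Å. The forecast of 1.38 Å for H9-C9 is 0.04 Å shorter than the calculated value and counts as a hit.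

How high is the climb? A word on conventions before the number: unless something else is named, an energy here is an electronic energy at ωB97X-D/def2-TZVP on geometries from B3LYP-D3(BJ)/def2-SVP in the gas phase, and a barrier is counted from the reactant at its lowest located minimum. The calculation arrives at a barrier of 37.0 kcal/mol in electronic energy above the reactant at its lowest located minimum at ωB97X-D/def2-TZVP//B3LYP-D3(BJ)/def2-SVP in the gas phase. For that height, the blind forecast of 31.0 kcal/mol for the barrier in electronic energy above the reactant at its lowest located minimum at ωB97X-D/def2-TZVP//B3LYP-D3(BJ)/def2-SVP in the gas phase lies 6.0 kcal/mol under the calculated value.

How far have the two bonds to hydrogen come at that point? You need one definition here: the bond orders are of Wiberg's kind, in the IAO basis and the charges are IAO charges, at B3LYP-D3(BJ)/def2-SVP. By this count H9-C9 stands at 50% of its change in bond order at the transition state, and H9-C3 stands at 46% of its change in bond order. Turning to the look of the saddle point, the blind forecast that the transition state would be early does not hold: this is a central transition state.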